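The forecaster could see the drawn structures, the bonds that change, the level and the medium, and it could see no number of the calculation.

What do those structures show? The reaction as drawn is `Fc1c(cccc1)[C@@H]1N(N=C(C1)c1c(cc(cc1)Cl)Cl)/C(C)=N\OC([CH:4]=[CH2:7])=O.C[N:9](C)[CH2:8]>>c1(c(ccc(c1)Cl)C1=NN(/C(=N\OC(=O)[CH:4][CH2:7][CH2:8][N:9](C)C)C)[C@H](C1)c1c(cccc1)F)Cl`. What happens here is an addition of a carbon radical at the methylene carbon of an alkene that bears a carbonyl group.

C7 is the methylene end of the alkene in the substrate, and C4 is the alkene carbon bonded to the carbonyl group. C8 is the radical carbon of the dimethylaminomethyl radical, and it is bonded to N9. In the product C7-C8 is the new bond, C7-C4 turns into a single bond and the radical sits on C4.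

How easy should the attack be? The forecaster reasoned that the lone pair on N9 made the radical at C8 strongly nucleophilic. It reasoned that the acyl group activated the alkene. The forecaster judged the unsubstituted terminus C7 to be open to attack. The forecaster expected the new radical on C4 to be stabilised by delocalisation into the carbonyl group.

What should the transition state look like? The forecaster expected a clearly exothermic addition with an early transition state, and it expected C7-C8 to be long there.

What should the barrier be? The forecaster thought the attack itself would be easy. It reasoned that the large substrate would hold the radical by weak attraction, and that part of this attraction would be lost in the attack geometry. The forecaster concluded that this loss would add to the barrier.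

Now the calculation. The coordinates and energies were taken from OrbMol v2, a neural network potential. Gas-phase electronic energy is meant, measured from the partners' complex.

How large is the barrier? The addition has a barrier of 4.1 kcal/mol. The blind guess of 6.0 kcal/mol for the barrier came out 1.9 kcal/mol too high. A single conformer and arrangement of the partners was followed, and a lower one is not ruled out.

And the energy of the whole step? The addition shows a reaction energy that comes to -18.1 kcal/mol from one end of the path to the other.

How do the bonds beside the new one look? The optimised structures have a C7-C4 separation of 1.32 Å at the path's start, a C7-C4 distance of 1.36 Å in the transition structure and a C7-C4 distance of 1.48 Å at the product end of the path. On the dimethylamino side they have N9-C8 of length 1.37 Å at the path's start, an N9-C8 distance of 1.36 Å at the saddle point and an N9-C8 distance of 1.45 Å at the path's product end.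

And the new bond itself? Its geometry gives C7-C8 of length 1.56 Å at the product end, set against a C7-C8 distance of 2.29 Å at the saddle. The guess of 2.35 Å for C7-C8 lay 0.06 Å too long. The potential stands in for ωB97M-V/def2-TZVPD.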